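The forecaster's first thought, looking at the two drawings, would be that an isopropyl group walks from one atom to another inside a molecule that carries both formal charges. Let us draw that on the board ourselves. The reactant is `[CH2-][N:7](C=[C:4]=[NH2+])[CH:1](C)C`. N7 bears three carbon substituents: a methylene carrying the formal negative charge, the isopropyl carbon C1, and a carbon that is joined onward to C4. C4 in turn is joined to the terminal nitrogen that carries the formal positive charge. The product is `C=[N:7]/C=[C:4](/N)[CH:1](C)C`, drawn without formal charges. Two bonds change: C1-N7 breaks and C1-C4 forms.

The forecaster reasoned that both formal charges should vanish in this one move, and it thought that the driving force would therefore help the shift along. It reasoned that a secondary migrating carbon should tolerate partial cationic or radical-like character on its way across. The forecaster argued that the carbanion next to N7 would weaken the bond to C1, and it expected the bonding to C4 to set in while that bond was still stretching. From this the forecaster concluded that the cost of the shift would stay within easy reach. For the geometry, the forecaster pictured both partial bonds stretched yet alike in length, and it expected the forming one to be the longer of the two. The forecaster judged that the transition state would be central.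

Now we turn to the computed path, geometry first. The bond to nitrogen starts with C1-N7 at 1.51 Å at the reactant end of the path. At the saddle point the optimised structure has C1-N7 at 2.21 Å at the transition state. The forecast of 2.05 Å for C1-N7 was 0.16 Å too short. For the other contact we find C1-C4 at 2.56 Å, on its way to C1-C4 at 1.52 Å at the product end of the path. On that distance, the blind forecast of 2.25 Å for C1-C4 at the transition state was 0.31 Å too short.

The next question is how far each bond has come electronically. A word on definitions: the charges are IAO charges and the bond orders are of Wiberg's kind, in the IAO basis, at B3LYP-D3(BJ)/def2-SVP. The saddle point shows a C1-C4 bond order of 0.32 at the transition state and a C1-N7 bond order of 0.32. Counted as progress, C1-C4 has covered 30% of the way to its product bond order, and C1-N7 has covered 65% of the way to its product bond order. Over both, the two forming and breaking bonds have made 48% of their change in bond order on average. As to where the saddle point lies along the way, the blind forecast that the transition state would be central holds: the saddle point is central.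

What moves at the saddle point? The vibrational analysis yields a single imaginary frequency of 401i cm-1, and of the stretching of the two forming and breaking bonds in the imaginary mode, C1-N7 makes up 76%.

That leaves the energies, and here we need our convention: energies are given in electronic energy at ωB97M-V/def2-TZVP//B3LYP-D3(BJ)/def2-SVP in the gas phase, unless something else is named, and a barrier is counted from the minimum at the reactant end of the path. The two ends of the path are separated by a reaction energy of -51.1 kcal/mol in electronic energy between the minima at the two ends of the path at ωB97M-V/def2-TZVP//B3LYP-D3(BJ)/def2-SVP in the gas phase. For the climb, the calculation gives a barrier in electronic energy above the minimum at the reactant end of the path at ωB97M-V/def2-TZVP//B3LYP-D3(BJ)/def2-SVP in the gas phase that comes to 48.2 kcal/mol. The blind forecast of 20.0 kcal/mol for the barrier in electronic energy above the minimum at the reactant end of the path at ωB97M-V/def2-TZVP//B3LYP-D3(BJ)/def2-SVP in the gas phase was 28.2 kcal/mol too low.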